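When people quote "the barrier" of this ring closure, what number do they mean, and counted from where?

Start with the bonds in `C[C:5]#[N+:4][C-:3](C1OCCO1)[CH:9]=[CH2:8]>>C[C:5]1=[N:4][C:3](C2OCCO2)=[CH:9][CH2:8]1`: C5-C8 forms, and no bond breaks as drawn. The bonds around it are redrawn in the same step. C9-C8 drops to a single bond, C3-C9 rises to a double bond, and C5-N4 goes from triple to double. Now read the reactant atom by atom. C5 carries a methyl group, N4 bears the formal plus charge, and C3 bears the formal minus charge. C3 also carries the vinyl group, made of C9 and C8, and a saturated ring with two oxygens. The product has no formal charges. Its new ring has five atoms.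

As drawn, from left to right, this step is a 1,5-electrocyclisation of a C-vinyl nitrile ylide.

That gives us three questions to work through. How high is the saddle point? From which minimum do we count it? And what happens to the number on the same geometries at other levels?

We need a convention before any energy. Energies are given in electronic energy at ωB97M-V/def2-TZVP//B3LYP-D3(BJ)/def2-SVP in the gas phase, unless something else is named, and a barrier is counted from the reactant at its lowest located minimum.

On that footing, the closure has a 10.6 kcal/mol barrier in electronic energy above the reactant at its lowest located minimum at ωB97M-V/def2-TZVP//B3LYP-D3(BJ)/def2-SVP in the gas phase.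

Now the zero. The path has its own minimum at the reactant end, and that minimum is a second starting point. Counting from there, the calculation finds a 9.7 kcal/mol barrier in electronic energy above the minimum at the reactant end of the path at ωB97M-V/def2-TZVP//B3LYP-D3(BJ)/def2-SVP in the gas phase.

Next, keep the structures and change the level. On the geometries optimised at B3LYP-D3(BJ)/def2-SVP, the saddle point's and those of the minima on both sides, the barrier in electronic energy above the reactant at its lowest located minimum in the gas phase comes to 13.7 kcal/mol at B3LYP-D3(BJ)/def2-SVP, 12.5 kcal/mol at B3LYP-D3(BJ)/6-31G(d), 12.3 kcal/mol at B3LYP-D3(BJ)/def2-TZVP, 11.3 kcal/mol at PBE0-D3(BJ)/def2-TZVP and 10.6 kcal/mol at ωB97M-V/def2-TZVP.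

Each of these can also be read as a shift against the level of the geometry. For the first basis set, going from B3LYP-D3(BJ)/def2-SVP to B3LYP-D3(BJ)/6-31G(d)//B3LYP-D3(BJ)/def2-SVP, in electronic energy in the gas phase, lowers the barrier, counted from the reactant at its lowest located minimum, by 1.2 kcal/mol. For the second, going from B3LYP-D3(BJ)/def2-SVP to B3LYP-D3(BJ)/def2-TZVP//B3LYP-D3(BJ)/def2-SVP, in electronic energy in the gas phase, lowers the barrier, counted from the reactant at its lowest located minimum, by 1.4 kcal/mol. With a change of functional as well, going from B3LYP-D3(BJ)/def2-SVP to PBE0-D3(BJ)/def2-TZVP//B3LYP-D3(BJ)/def2-SVP, in electronic energy in the gas phase, lowers the barrier, counted from the reactant at its lowest located minimum, by 2.4 kcal/mol.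

Finally, where does the step lead?

The closure shows a -42.8 kcal/mol reaction energy in electronic energy between the minima at the two ends of the path at B3LYP-D3(BJ)/def2-SVP in the gas phase.

It also shows a -52.2 kcal/mol reaction energy in electronic energy between the minima at the two ends of the path at ωB97M-V/def2-TZVP//B3LYP-D3(BJ)/def2-SVP in the gas phase.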